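I read the drawing: `c1cc(cc(Cl)c1-c1n[c:4]([Cl:2])c(NC(CC)CC)nc1CC)Cl.C[NH:6]C>>N(c1[c:4]([NH+:6](C)C)nc(c(n1)CC)-c1ccc(Cl)cc1Cl)C(CC)CC.[Cl-:2]`

The ring of the substrate has six atoms, two of them nitrogen. C4 bears Cl2. One ring neighbour of C4 is a nitrogen. The other ring neighbour is a carbon that carries a secondary amino group, and the nitrogen of that group holds a carbon with two ethyl groups. The dimethylamine offers N6, which bears two methyl groups and one hydrogen. In the product N6 sits on C4, keeps its hydrogen and carries a positive formal charge. Cl2 stands apart as an anion. So C4-N6 forms and C4-Cl2 breaks.

The step is an attack of a neutral amine at a chlorine-bearing heteroaryl carbon.

What is the barrier? Which kind of energy do I quote? From which zero do I count? I fix the convention now: values are gas-phase electronic energy, measured from the isolated molecules, unless noted. The source of both geometries and energies is a neural network potential named OrbMol v2.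

I write down a 19.2 kcal/mol barrier in electronic energy above the separated molecules. A single initial conformer stands behind the barrier.

Now I change the kind of energy. Treating low modes after Grimme places each vibration's entropy between that of a harmonic oscillator and that of a free rotor, the softer the vibration the closer to the rotor, while zero-point energy and enthalpy stay harmonic. For the same saddle point I now have a 33.1 kcal/mol barrier in free energy (298 K and 1 atm, low modes after Grimme) above the isolated molecules. Free energy instead of electronic energy raises the barrier from the separate molecules by 13.9 kcal/mol.

Next, the zero. Does the count begin with the two partners apart, or with the pair they form? I take the second zero and go back to the bare energy. This gives a 27.0 kcal/mol barrier in electronic energy above the complex of both partners. Counting from the complex of both partners instead of the isolated molecules puts 7.8 kcal/mol on the electronic barrier. I keep this zero and switch the kind of energy again. Now I have a 28.3 kcal/mol barrier in free energy above the two partners' complex.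

Where does the step go? I find a reaction energy that comes to -15.4 kcal/mol in electronic energy between the minima at either end, with the products together as an ion pair (the zero here is the complex, not the separate molecules). The potential was built to copy ωB97M-V with def2-TZVPD. To agree with DFT on similar steps, the energy of the saddle point was lowered by three tenths of a kcal/mol.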